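As drawn, `C#[C:3][C:6](C)([CH:8]=[O:4])[NH:2]C>>C#[C:3][CH:8]([OH:4])/[C:6](C)=[N:2]/C` starts from an amino aldehyde whose carbon C6 carries four different groups: a methyl group, the ethynyl group attached through C3, the formyl group of C8 and O4, and the methylamino group of N2, which holds H2. In this step a carbon-carbon bond forms, a hydrogen-oxygen bond forms, a carbon-carbon bond breaks, a hydrogen-nitrogen bond breaks, a carbon-nitrogen single bond becomes a double bond and a carbon-oxygen double bond becomes a single bond; the steps of its class, steps that start from one molecule, taken from a public data set and computed anew, all share this pattern of bonds between the same elements. The class takes in which changing bonds share an atom and leaves out all else in a structure; in size the members go up to 10 non-hydrogen atoms. The reacting atoms lie on C6 or directly next to it, with C8 and N2 as neighbours on the same carbon and O4 one bond out from C8. On the carbon side, C6-C3 breaks and C8-C3 forms, and the ethynyl group ends on the carbonyl carbon C8. On the heteroatom side, N2-H2 breaks and O4-H2 forms, and H2 ends on the oxygen. C6-N2 rises to a double bond, and C8-O4 drops to a single bond. At the saddle point the reacting atoms form a ring of six atoms. The product is an imine with a secondary alcohol on the carbon next to it: C8 now bears the ethynyl group and a hydroxyl group, and N2, now free of hydrogen, is doubly bonded to C6. Both barriers count from the minimum at the reactant end of the path, at B3LYP-D3(BJ)/def2-SVP in the gas phase, with geometries and harmonic frequencies of that level; in this class one molecule passes through the saddle point. A barrier with zero-point energy is the electronic barrier plus the change in the energy that vibrations retain at absolute zero. This step's barrier: 37.4 kcal/mol in electronic energy, 36.2 kcal/mol with zero-point energy; the correction is -1.2 kcal/mol. -3.3 kcal/mol is the median correction over 53 of the class's steps, and -4.6 kcal/mol to -1.9 kcal/mol holds four in five of them; the step told here lies over that range. With only the electronic barrier of a further step in hand: take off 3.3 kcal/mol, keep 1.4 kcal/mol as margin; at least four of five counted steps lay inside. Tried on this step: 37.4 kcal/mol with 3.3 kcal/mol taken off comes to 34.1 kcal/mol; the calculation gives 36.2 kcal/mol: 2.1 kcal/mol off, outside the margin.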